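All the forecaster had to work with was the drawing, the bonds that change, the level and the medium; it had no energy, no distance and no charge from the calculation. Here is the step as drawn: `CC(C)(c1ccco1)[CH:6]=[O+:4][BH-:7](C)C>>CC(C)(c1ccco1)[CH2:6][O:4][B:7](C)C`. The step drawn here, read from left to right, is a hydride shift from boron to carbon in the Lewis adduct of a borane and a carbonyl compound.

Read the left side the way you would read any structure on a whiteboard. C6 carries one hydrogen and a quaternary carbon, and that carbon holds two methyl groups and a furan ring, a five-membered ring with one oxygen in it. C6 is double-bonded to O4, which carries a formal positive charge. O4 is bonded to B7, which carries a formal negative charge, two methyl groups and H7. On the right side the former H7 is bonded to C6, so C6 now has two hydrogens. B7 keeps its two methyl groups and O4, and both formal charges are gone. H7-C6 forms and B7-H7 breaks in the same step, and C6-O4 drops to a single bond.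

From these structures the forecaster reasoned that H7 on the negatively charged boron should leave readily. It reasoned that C6 should be strongly electrophilic beside the positive oxygen. The forecaster argued that a weak B7-H7 bond and a charge-separated pair would be traded for a strong H7-C6 bond and a neutral boron-oxygen single bond. The forecaster concluded that so large a driving force should keep the barrier modest. The two methyl groups on boron would make H7 a little readier to leave. The furan ring should be too remote to matter. The forecaster judged that the same driving force should put the transition state early, before the midpoint of the hydrogen's motion. It expected B7-H7 to be stretched only moderately at the transition state. It expected H7-C6 to be still long there. It guessed a figure for the barrier and for each of these two lengths.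

Now to the calculation, one bond at a time, beginning at boron. The calculation starts from B7-H7 measuring 1.23 Å at the reactant end of the path. The saddle point between the two ends has B7-H7 measuring 1.26 Å at the transition state. The forecast of 1.32 Å for B7-H7 came out 0.06 Å too long, which counts as a hit.

The carbon side comes next. The same optimised structure has H7-C6 measuring 1.94 Å. For the carbon side, the forecast of 1.55 Å for H7-C6 came out 0.39 Å too short. The finished molecule has H7-C6 measuring 1.10 Å at the product end of the path.

Distances are what a chemist can picture most easily; charges and bond orders are the next things to look at. Bond orders are Wiberg bond orders in the IAO basis and charges are IAO charges, at B3LYP-D3(BJ)/def2-SVP. B7 carries 0.09 e on B7 at the reactant end of the path and 0.15 e on B7 at the transition state. H7 carries -0.07 e on H7 at the reactant end of the path and -0.03 e on H7 at the transition state. C6 carries 0.29 e on C6 at the reactant end of the path and 0.31 e on C6 at the transition state.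

Now the bonds themselves. The saddle point shows an H7-C6 bond order of 0.10 and a B7-H7 bond order of 0.79. Around the oxygen the same structure shows a C6-O4 bond order of 1.49 and a B7-O4 bond order of 0.47. H7-C6 stands at 11% of its change in bond order. B7-H7 stands at 16% of its change in bond order. On average the two forming and breaking bonds stand at 13% of their change in bond order. The pair has a synchronicity of 0.78 at the transition state. On the position of the saddle point, the blind forecast that the transition state would be early holds: the transition state is early. Along the path the bonds change in one stage.

That leaves the energies. What follows is electronic energy at ωB97M-V/def2-TZVP on geometries from B3LYP-D3(BJ)/def2-SVP in the gas phase wherever nothing else is named, with each barrier counted from the minimum at the reactant end of the path. Over the whole step the calculation gives a reaction energy of -46.1 kcal/mol in electronic energy between the minima at the two ends of the path at ωB97M-V/def2-TZVP//B3LYP-D3(BJ)/def2-SVP in the gas phase. The way there runs over an 11.9 kcal/mol barrier in electronic energy above the minimum at the reactant end of the path at ωB97M-V/def2-TZVP//B3LYP-D3(BJ)/def2-SVP in the gas phase. The blind forecast of 14.0 kcal/mol for the barrier in electronic energy above the minimum at the reactant end of the path at ωB97M-V/def2-TZVP//B3LYP-D3(BJ)/def2-SVP in the gas phase came out 2.1 kcal/mol too high.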